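`[CuH:1]<-1(<-[CH2:4]=[CH:2]1C(=O)N[C@H]1CN(CC1)S(c1c2cc(Br)ccc2[nH]c1C(N)=O)(=O)=O)<-[C:5]1N(c2c(C)cccc2C)C=CN1c1c(C)cccc1C`

Next to copper I find three groups: the hydride H1, a carbene centred on C5, and the terminal alkene of an acrylamide, held through C2 and C4. I write the step out: `[CuH:1]<-1(<-[CH2:4]=[CH:2]1C(=O)N[C@H]1CN(CC1)S(c1c2cc(Br)ccc2[nH]c1C(N)=O)(=O)=O)<-[C:5]1N(c2c(C)cccc2C)C=CN1c1c(C)cccc1C>>[Cu:1]([C@H:2](C(=O)N[C@@H]1CCN(C1)S(=O)(c1c2c(ccc(Br)c2)[nH]c1C(=O)N)=O)[CH3:4])<-[C:5]1N(c2c(C)cccc2C)C=CN1c1c(cccc1C)C`. An arrow in the drawing shows a ligand atom that lends electrons to the metal, and neighbouring carbons with arrows are held side-on as one unit. I take the carbene first. Two ring nitrogens flank C5. At the start Cu1 holds a dixylyl imidazolylidene carbene. Now I take the alkene. C4 is the bare end, and C2 carries the amide carbonyl. Beyond the amide nitrogen I follow a saturated ring to a sulfonyl group, and then to a brominated fused ring system with a primary amide on it. What kind of step do I have? In kind, the step is an insertion of an alkene into a copper-hydrogen bond that leaves copper on the inner carbon. Which atoms take part? As the drawing has it, C4-H1 forms, and Cu1-H1 and Cu1-C4 break. Both energies and geometries rest on OrbMol v2 (a neural network potential); OrbMol v2 was fitted to ωB97M-V/def2-TZVPD, and a small network taught at this level on similar steps corrected geometries and energies alike. I still have questions the drawing leaves open. Which way does the alkene add? The drawing fixed the direction of addition, the calculation did not choose it, and the direction with Cu1 on C4 is not part of this account. Does the hydride go for another group first? Whether the hydride would take another group of the molecule first was not examined. Which spin state do I work in? All three points were calculated as singlets. And what about the rest of the cycle? The remaining steps of the cycle were not calculated. Now I look at the shape of the step. Cu1-H1 goes from 1.55 Å in the reactant form to 1.57 Å in the transition structure. Cu1-C4 passes from 2.00 Å in the reactant form to 1.99 Å at the saddle point. I check the alkene carbons next. In the reactant form C2-C4 is 1.39 Å, at the transition state 1.44 Å. Then I follow the incoming hydrogen. C4-H1 stands at 1.68 Å at the transition state. I also check the carbene on copper. At the saddle point Cu1-C5 reads 1.92 Å. Bond lengths at the end are left out, as too few were checked. Last come the energies. The measure is gas-phase electronic energy, from the first minimum. From the reactant form I read a climb of 7.4 kcal/mol to the saddle point. One starting conformer underlies the barrier. I turn to the far side of the saddle point. The step ends 23.1 kcal/mol below its start. The electronic energies include no zero-point energy, and a hydrogen moves in this step.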